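How far along its path does the saddle point of this step lie, and does the step go with others of its class?

Start with the reaction as drawn, its reacting atoms labelled: `[cH:2]1[cH:9][n:6][n:4][cH:10][n:1]1.C[C:7](C)=[CH:3]C=O>>C[C:7]1(C)[C@H:10]2[N:4]=[N:6][C@H:9]([CH:2]=[N:1]2)[C@@H:3]1C=O`. The azine `[cH:2]1[cH:9][n:6][n:4][cH:10][n:1]1` is a six-membered ring of three carbons and three nitrogens, and going round it we meet C2, C9, N6, N4, C10 and N1. Each of its three carbons carries one hydrogen and nothing else. C9 has N6 on one side and C2 on the other, while C10 stands between N4 and N1. N6 and N4 are bonded to each other, and N1 sits apart from that pair, between C10 and C2. The alkene `C[C:7](C)=[CH:3]C=O` has its double bond between C7 and C3. C7 carries two methyl groups, and C3 carries one hydrogen and the aldehyde group. As drawn, from left to right, this step is a Diels-Alder reaction of an azine with an alkene.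

Now let us walk through the bonds, one by one. Two new bonds form, C9-C3 and C10-C7, and nothing breaks as drawn. The carbon with the aldehyde group thus joins C9, and the carbon with the two methyl groups joins C10. In the alkene, C3-C7 drops to a single bond. In the azine, C9-N6 drops to a single bond, and so does N4-C10. C2-C9 drops to a single bond, and so does C10-N1. That leaves two ring bonds: N6-N4 rises to a double bond, and C2-N1 rises to a double bond.

The product `C[C:7]1(C)[C@@H:10]2[N:1]=[CH:2][C@@H:9]([N:6]=[N:4]2)[C@@H:3]1C=O` holds every atom of both molecules. C9 and C10 are now its bridgeheads, and three bridges of two atoms each connect them: N6 and N4, C2 and N1, and C3 and C7. C9 is bonded to its hydrogen, N6, C2 and C3. C10 is bonded to its hydrogen, N4, N1 and C7. C7 has four carbon neighbours, namely C3, C10 and its two methyl groups. C3 keeps its hydrogen and its aldehyde group, and C2 keeps its hydrogen.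

Energies are electronic, at B3LYP-D3(BJ)/def2-SVP in the gas phase, counted from the complex of the two partners; how far a bond has come means the share made of its change in Wiberg bond order between the path's two ends. 27.4 kcal/mol up to the saddle point, -0.1 kcal/mol from end to end of the path. The saddle point in numbers: C9-C3 2.10 Å (bond order 0.43) and C10-C7 2.08 Å (bond order 0.43). On the mean the two forming bonds have come 46% of their way at the saddle point; the 210 steps of its class computed alike show a median of 42%, eight of ten between 39% and 44%: this step lies over the upper end of that span. Halved at the median of their reaction energies, -7.0 kcal/mol, these steps show a median of 41% at the saddle points of the more downhill half and of 43% in the other half: in this class the bonds have come less far at the saddle points of the more downhill steps; this step is of the less downhill half. Beside two other classes computed alike, from the most downhill on, each with its median reaction energy and the median of how far the bonds have come at its saddle points: a retro-Diels-Alder loss of dinitrogen from a 3,6-dihydropyridazine to a diene, 274 steps: -31.5 kcal/mol, 38%; a 1,3-dipolar cycloaddition of an azide to an alkene, 434 steps: -21.0 kcal/mol, 35%; this step's class, 210 steps: -7.0 kcal/mol, 42%. Eight of ten or more of the steps of this step's class keep within 3 points of its median; allow for as much on a next step of the class; less far the more downhill that next step is. For steps of this kind the more reliable ωB97M-V/def2-TZVP puts the reaction energy about 6 kcal/mol lower than B3LYP-D3(BJ)/def2-SVP does, which would make it about -6 kcal/mol for this step. At ωB97M-V/def2-TZVP the median reaction energy for this step's class would be about -13 kcal/mol in place of -7.0 kcal/mol.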